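`Cl/C=C/[CH:5]=[CH:6]\[CH:9]=[C:2](\Cl)[CH3:7]`

Start with the chain as drawn. C2 carries a chlorine and the methyl carbon C7, and C2 is doubly bonded to C9. C9 is joined through a single bond to C6, and C6 is doubly bonded to C5. C5 bears a vinyl arm with a chlorine at its end. The step as drawn is `Cl/C=C/[CH:5]=[CH:6]\[CH:9]=[C:2](\Cl)[CH3:7]>>Cl/C=C/[CH2:5]/[CH:6]=[CH:9]\[C:2](Cl)=[CH2:7]`.

The step drawn here, read from left to right, is a [1,5]-sigmatropic hydrogen shift. The hydrogen H7 leaves the methyl carbon: H7-C7 breaks and H7-C5 forms. C7-C2 and C9-C6 each rise to a double bond, and C2-C9 and C6-C5 each drop to a single bond.

From these structures the forecaster reasoned that one double bond would drop out of conjugation in the product. It argued that a terminal alkene would replace a trisubstituted one. Both changes should make the product less stable, so the step should run uphill. The forecaster thought that the chlorine would favour staying on a more substituted alkene carbon. For the barrier, the forecaster assumed that the reactant would pay for curling up from its extended lowest minimum. It reasoned that an uphill step would push the transition state later and higher. A barrier a little above that of a typical hydrogen shift of this kind should result.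

The level is ωB97M-V/def2-TZVP//B3LYP-D3(BJ)/def2-SVP in the gas phase and the energies are given in electronic energy, unless something else is named; a barrier is counted from the reactant at its lowest located minimum. How high is the climb? The calculation arrives at a barrier in electronic energy above the reactant at its lowest located minimum at ωB97M-V/def2-TZVP//B3LYP-D3(BJ)/def2-SVP in the gas phase that comes to 44.7 kcal/mol. The blind forecast of 38.0 kcal/mol for the barrier in electronic energy above the reactant at its lowest located minimum at ωB97M-V/def2-TZVP//B3LYP-D3(BJ)/def2-SVP in the gas phase came out 6.7 kcal/mol too low.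

The minimum at the reactant end of the path is a starting point of its own. For the same saddle point, the path shows a barrier in electronic energy above the minimum at the reactant end of the path at ωB97M-V/def2-TZVP//B3LYP-D3(BJ)/def2-SVP in the gas phase that comes to 39.7 kcal/mol.

The next question is how the height depends on the method. On the geometries optimised at B3LYP-D3(BJ)/def2-SVP, the saddle point's and those of the minima on both sides, the barrier in electronic energy above the reactant at its lowest located minimum in the gas phase comes to 43.3 kcal/mol at B3LYP-D3(BJ)/def2-SVP, 44.4 kcal/mol at B3LYP-D3(BJ)/def2-TZVP, 44.5 kcal/mol at M06-2X/6-311+G(d,p), 45.0 kcal/mol at ωB97X-D/def2-TZVP and 44.7 kcal/mol at ωB97M-V/def2-TZVP. Taking the shifts one at a time, going from B3LYP-D3(BJ)/def2-SVP to B3LYP-D3(BJ)/def2-TZVP//B3LYP-D3(BJ)/def2-SVP, in electronic energy in the gas phase, raises the barrier, counted from the reactant at its lowest located minimum, by 1.1 kcal/mol. In the same way, going from B3LYP-D3(BJ)/def2-SVP to M06-2X/6-311+G(d,p)//B3LYP-D3(BJ)/def2-SVP, in electronic energy in the gas phase, raises the barrier, counted from the reactant at its lowest located minimum, by 1.2 kcal/mol. Finally, going from B3LYP-D3(BJ)/def2-SVP to ωB97X-D/def2-TZVP//B3LYP-D3(BJ)/def2-SVP, in electronic energy in the gas phase, raises the barrier, counted from the reactant at its lowest located minimum, by 1.7 kcal/mol.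

That leaves the place where the step leads. The step comes to a reaction energy of 7.8 kcal/mol in electronic energy between the separate, relaxed molecules of the two sides at ωB97M-V/def2-TZVP//B3LYP-D3(BJ)/def2-SVP in the gas phase. The blind forecast of 7.0 kcal/mol for the reaction energy in electronic energy between the separate, relaxed molecules of the two sides at ωB97M-V/def2-TZVP//B3LYP-D3(BJ)/def2-SVP in the gas phase came out 0.8 kcal/mol too low, which counts as a hit. The path closes with a reaction energy of 2.8 kcal/mol in electronic energy between the minima at the two ends of the path at ωB97M-V/def2-TZVP//B3LYP-D3(BJ)/def2-SVP in the gas phase. The same path shows a reaction energy of 5.7 kcal/mol in electronic energy between the minima at the two ends of the path at B3LYP-D3(BJ)/def2-SVP in the gas phase.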